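`C=[CH:5][C:9](=[C:6]=N)[OH:2]`

On C9 of the reactant sit a hydroxyl group and a vinyl group, and next to it stands C6, which carries a nitrogen with one hydrogen: `C=[CH:5][C:9](=[C:6]=N)[OH:2]>>[H]/N=[C:6](\[C-:9]=[O+:2]/[H])[CH:5]=C`. A class here gathers steps in which the same bonds change; in this step a carbon-carbon bond forms, a carbon-carbon bond breaks, a carbon-oxygen single bond becomes a double bond and a carbon-carbon double bond becomes a single bond; its fellow members are steps that start from one molecule, from a public data set, recomputed here. Membership goes by the changing bonds and by which of them share an atom, not by what else the molecule bears; the largest member has 10 non-hydrogen atoms. The reactant is a ketenimine: C9, C6 and the nitrogen make up a cumulated chain of two double bonds, with both substituents of the chain on C9. The vinyl group is attached through C5, its inner carbon, which bears one hydrogen and a double bond to a methylene end. O2 is the oxygen of the hydroxyl group, joined to C9 by a single bond. In the step, C5-C6 forms and C9-C5 breaks, which takes the vinyl group from C9 onto C6. C9-O2 rises to a double bond, and C9-C6 drops to a single bond. At the saddle point C5, C6 and C9 form a three-membered ring, and O2 lies outside it. In the product `[H]/N=[C:6](\[C-:9]=[O+:2]/[H])[CH:5]=C`, C6 bears the vinyl group through its new bond to C5, and it is singly bonded to C9. C9 now bears only C6 and O2, and it is drawn with a formal negative charge. O2, doubly bonded to C9, bears its hydrogen and a formal positive charge. Both barriers count from the minimum at the reactant end of the path, at B3LYP-D3(BJ)/def2-SVP in the gas phase, with geometries and harmonic frequencies of that level; in this class one molecule passes through the saddle point. The energy that vibrations keep at absolute zero, the zero-point energy, differs between starting point and saddle point: that difference is added to the electronic barrier. -1.5 kcal/mol: that is the correction of this step, whose barrier is 59.6 kcal/mol in electronic energy and 58.1 kcal/mol with zero-point energy. Among 65 steps of this class the correction runs from -2.5 kcal/mol to -1.4 kcal/mol in four cases of five, with -1.9 kcal/mol as its median; the step told here lies inside that range. To estimate a further step of this class, take 1.9 kcal/mol off its electronic barrier and expect to be within 0.6 kcal/mol, as for at least four in five counted steps. Applied here the rule yields 57.7 kcal/mol, the calculation 58.1 kcal/mol; that leaves 0.4 kcal/mol, which is inside the margin.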